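`N#Cc1cccc(/[CH:5]=[CH:4]/[O:3][CH2:1][C:7]#[CH:6])c1>>N#Cc1cccc([C@@H:5]([CH:6]=[C:7]=[CH2:1])[CH:4]=[O:3])c1`

`c1ccc(O/[CH:5]=[CH:4]/[O:3][CH2:1][C:7]#[CH:6])cc1>>c1ccc(O[C@@H:5]([CH:6]=[C:7]=[CH2:1])[CH:4]=[O:3])cc1`

The pair shown is made of two reactions of a single class: from left to right as drawn, a propargyl Claisen-type [3,3]-sigmatropic rearrangement to an allene each time.

The single change between the two reactions is the group on C5: a 3-cyanophenyl group in the 3-cyanophenyl member and a phenoxy group in the phenoxy member. In each member the left-hand side is an open chain: the changed group on C5, a double bond C5-C4, O3 on C4, the methylene carbon C1 on O3, C7 on C1, and a triple bond C7-C6 at the end of the chain. The right-hand side is branched at C5, which carries a hydrogen atom, the changed group, an aldehyde group made up of C4 and O3, and an allene chain of C6, C7 and C1. In both members the bond C5-C6 forms and the bond O3-C1 breaks. C4-O3 rises to a double bond, C1-C7 rises to a double bond, and C5-C4 drops to a single bond. C7-C6 is a triple bond on the left-hand side and a double bond on the right-hand side. The changed group sits directly on C5, an atom whose bonds change, on both sides of each reaction. In the 3-cyanophenyl member a ring carbon is bonded to C5, and the cyano group stands further off on that ring. In the phenoxy member an oxygen atom is bonded to C5, and the benzene ring on that oxygen stands further off.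

Two reaction energies within 1.0 kcal/mol of each other are too close to call; otherwise the more negative one is named as the lower; neither kind of energy has structures of its own: structures and harmonic frequencies are those of B3LYP-D3(BJ)/def2-SVP; the four reaction energies are computed at B3LYP-D3(BJ)/def2-SVP for the gas phase; right-hand side less left-hand side, taken between the reactant and the product, each at its lowest located minimum: that is either member's reaction energy; the conditions behind a free energy are an ideal gas at 1 atm for each molecule, and 298.15 K.

In electronic energy the reaction energy of the 3-cyanophenyl member is -19.5 kcal/mol and that of the phenoxy member -25.3 kcal/mol: a difference of 5.8 kcal/mol, and the phenoxy member lies lower.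

The 3-cyanophenyl member has a reaction energy of -20.7 kcal/mol in free energy, the phenoxy member one of -26.4 kcal/mol; the two differ by 5.7 kcal/mol, with the phenoxy member the lower.

The phenoxy member's reaction energy less the 3-cyanophenyl member's equals the energy of an exchange on paper, in which the phenoxy member's reaction runs forwards and the 3-cyanophenyl member's backwards.

Between electronic energy and free energy the shifts in reaction energy are -1.2 kcal/mol for the 3-cyanophenyl member, -1.1 kcal/mol for the phenoxy member; the difference between the two changes by 0.1 kcal/mol, from -5.8 kcal/mol to -5.7 kcal/mol.

From 54 reactions of this class 79 pairs were formed and counted: the median sizes are 1.2 kcal/mol for the shift of a reaction energy and 0.9 kcal/mol for the change of a difference; in eight pairs out of ten the change stays at 1.5 kcal/mol or less; of 69 pairs with a lower member in electronic energy, that member is still the lower in free energy in 67, the other one in none, and the call is too close in 2; that count includes this pair.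

If the pair is a new one of this class, no correction is applied: the difference in electronic energy is taken over in free energy, and eight times out of ten that misses by 1.5 kcal/mol or less; the lower member stays the lower in 67 of 69 pairs that can be ranked; the 0.9 kcal/mol of a difference compares with 1.2 kcal/mol for a reaction energy on its own: larger, though not double; the 1.5 kcal/mol reflects how the differences scatter, not how accurate the harmonic treatment is.

Held against that rule, this pair's difference changes by 0.1 kcal/mol, within the rule's 1.5 kcal/mol; and the phenoxy member keeps the lower reaction energy from electronic energy to free energy.

How often such an estimate holds was counted on some computed cases of the class; for further cases it may hold less often.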